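Student: Which bonds change when these two molecules react, and what can I say about the barrier of that step?

Tutor: Let us take it slowly, and begin with the groups on the reacting atoms in `COC(=O)[N-:5][N+:4](C)=[CH2:9].c1cc([C:2]#[CH:6])ccn1>>COC(=O)[N:5]1[N:4](C)[CH2:9][C:2](c2ccncc2)=[CH:6]1`.

The step drawn here, read from left to right, is a 1,3-dipolar cycloaddition of an azomethine imine to an alkyne.

One molecule, `[CH2:9]=[N+:4](C)[N-:5]C(=O)OC`, has a chain of three reacting atoms: N5, N4 and C9. N5 carries the formal negative charge and a methoxycarbonyl group, that is, a carbonyl with a methoxy group on its carbon. Its neighbour N4 carries the formal positive charge and a methyl group, and a double bond joins it to C9, a methylene end with two hydrogens.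

The other molecule, `[CH:6]#[C:2]c1ccncc1`, has a triple bond between C2 and C6. C6 is the end carbon and bears one hydrogen. C2 bears a pyridine ring, attached through the ring carbon opposite the ring nitrogen.

Now for the changes. Two bonds form, each linking one end of the three-atom chain to one carbon of the alkyne. C9-C2 forms, between the methylene end and the carbon that bears the pyridine ring. N5-C6 forms, between the nitrogen with the methoxycarbonyl group and the carbon with the hydrogen. C9-N4 drops to a single bond, and C2-C6 drops to a double bond. The product, `COC(=O)[N:5]1[CH:6]=[C:2](c2ccncc2)[CH2:9][N:4]1C`, contains a five-membered ring of N5, N4, C9, C2 and C6, and neither nitrogen in it carries a formal charge.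

A solvent model enters by single points alone, on the geometries optimised in the gas phase; barriers are heights above the separated molecules; every barrier here is an electronic energy at B3LYP-D3(BJ)/def2-SVP.

This step has a barrier of 7.6 kcal/mol in a conductor-like polarizable continuum model of acetonitrile and one of 6.5 kcal/mol in the SMD (solvation model based on density) continuum model of acetonitrile, and the shift is -1.1 kcal/mol.

In the class as counted, 207 steps, the barrier shifts by a median of -0.7 kcal/mol, in eight of ten steps by -1.3 kcal/mol to -0.3 kcal/mol; this step is one of the counted; it lies within that span.

When a further step of the class is taken up, the class's rule gives that step's barrier in the SMD model of acetonitrile as the one in the conductor-like model of acetonitrile less 0.7 kcal/mol, the margin being 0.6 kcal/mol, the farthest that the span runs from its median; the margin is as wide as the shift scatters in the class and says nothing of a model's accuracy; at 0.6 kcal/mol the margin is over half of the median's 0.7 kcal/mol: the rule says which way the barrier shifts rather than how far.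

Carried out on this step, the rule gives 7.6 kcal/mol less 0.7 kcal/mol, that is 6.9 kcal/mol, while the SMD model of acetonitrile gives 6.5 kcal/mol, and that leaves 0.4 kcal/mol, inside the margin; without the 0.7 kcal/mol of the rule the gap is 1.1 kcal/mol.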